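Start with what you can read off the drawing, `C[C:9](=[O:3])/[CH:7]=[C:5](/Br)[CH3:6]>>C/[C:9]([OH:3])=[CH:7]/[C:5](Br)=[CH2:6]`: C5 carries a bromine atom and the methyl group C6, and C9 carries a second methyl group and the carbonyl oxygen O3, with C7, bearing one hydrogen, between C5 and C9. The step drawn here, read from left to right, is a [1,5] sigmatropic shift of hydrogen from a methyl group, cis to the carbonyl group, to the oxygen of an enone or enal, giving a dienol. What is the reactant? An enone, a methyl ketone with bromine on its beta carbon, C5. Which bonds change? H6-C6 breaks and H6-O3 forms. Between those ends, C6-C5 rises to a double bond, C5-C7 drops to a single bond, C7-C9 rises to a double bond and C9-O3 drops to a single bond. What is new in the product? O3 now bears the former H6 as a hydroxyl group, and C6 bears two hydrogens as a methylene end beside the bromine on C5. On geometries from B3LYP-D3(BJ)/def2-SVP throughout: electronic energies in the gas phase, with barriers from the reactant at its lowest located minimum. The barrier of this step: 27.0 kcal/mol at B3LYP-D3(BJ)/def2-SVP; 29.8 kcal/mol at ωB97M-V/def2-TZVP; the move, +2.8 kcal/mol. In its class the 225 steps computed alike have a median move of +2.9 kcal/mol; eight of ten moves range from +2.1 kcal/mol to +3.7 kcal/mol: this step lies inside that span. The barrier at ωB97M-V/def2-TZVP of a next step computed alike is estimated by its barrier at B3LYP-D3(BJ)/def2-SVP with the class's median added, give or take 0.8 kcal/mol: of the steps counted, eight of ten or more bear that out. Taken as it is, this step's barrier at B3LYP-D3(BJ)/def2-SVP misses the one at ωB97M-V/def2-TZVP by 2.8 kcal/mol; after the median is added the sum, 29.9 kcal/mol, stands 0.1 kcal/mol away, within the allowance. The 225 steps counted include this step.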